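Look at the drawing with me and read off which groups sit at the reacting atoms: `FC(F)[C:6]#[N+:2][S-:5].C1COC([C:4]#[N:1])O1>>FC(F)[c:6]1[n:2][s:5][c:4](C2OCCO2)[n:1]1`. The step drawn here, read from left to right, is a 1,3-dipolar cycloaddition of a nitrile sulfide to a cyano group. What stands on the left? You have `FC(F)[C:6]#[N+:2][S-:5]`, the nitrile sulfide, with a difluoromethyl group on C6. C6 is triple-bonded to N2, which bears a formal plus charge, and S5 at the far end of the chain bears a formal minus charge. Its partner is `[N:1]#[C:4]C1OCCO1`, whose cyano group, C4 triple-bonded to N1, hangs on a dioxolane ring. C4 is attached to the ring carbon between the two oxygens. Which atoms meet? S5, the end with the minus charge, meets the cyano carbon C4, and C6, the carbon with the difluoromethyl group, meets the cyano nitrogen N1. Two bonds form: S5-C4 and C6-N1. And what is gone? No link between two atoms is lost in the drawing. C6-N2 and N1-C4 are triple on the left, and neither is triple on the right. What stands on the right? One molecule, `FC(F)[c:6]1[n:2][s:5][c:4](C2OCCO2)[n:1]1`, a thiadiazole, whose new five-membered ring holds one sulfur, two nitrogens and two carbons. The formal charges on N2 and S5 are gone from the drawing as well. Each reaction energy is the difference between the separate, relaxed molecules of the two sides: what the product side has, less what the reactant side has; in this class two molecules become one; everything here is at B3LYP-D3(BJ)/def2-SVP in the gas phase, the geometries and harmonic frequencies too; free energies are for ideal gases at 298.15 K, each species at 1 atm. A correction of +18.0 kcal/mol leads from this step's reaction energy of -60.9 kcal/mol in electronic energy to -42.9 kcal/mol in free energy. +15.3 kcal/mol is the entropy term by itself: two freely moving molecules have become one, which trades translation and rotation for vibration; beside the entropy term stands +2.7 kcal/mol of zero-point energy and thermal enthalpy. Leaving the class aside and counting all 22,021 computed steps in which two molecules become one, none larger than 28 non-hydrogen atoms, +18.1 kcal/mol is the median correction, and from +16.1 kcal/mol to +19.7 kcal/mol lie four in five; so a step of no known class is estimated by its electronic reaction energy plus 18.1 kcal/mol, with 2.0 kcal/mol as the margin. That margin comes from the classes counted, most of them cycloadditions, and does not hold for every class: many steps that join two molecules add only about 15 kcal/mol. In this class by itself 61 steps are counted: a median correction of +17.4 kcal/mol, with four in five from +16.4 kcal/mol to +18.3 kcal/mol; this step's own correction lies inside that range. The finer rule puts the reaction energy in free energy of a further step of the class at its electronic reaction energy plus 17.4 kcal/mol, margin 1.0 kcal/mol (how far that range reaches from its median); a margin here is on the correction alone, not on the reaction energy's own accuracy. For this step the count of molecules alone leads to -42.8 kcal/mol, the calculation to -42.9 kcal/mol: a gap of 0.1 kcal/mol, inside the count's margin of 2.0 kcal/mol. With the class's median instead, -60.9 kcal/mol plus 17.4 kcal/mol makes -43.5 kcal/mol, 0.6 kcal/mol away from the computed -42.9 kcal/mol, inside the class's margin of 1.0 kcal/mol; of the two the rule by the count of molecules lands nearer.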